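We begin at the board with the bonds that change in this cobalt hydride alkene complex: `[CoH:1]<-1(<-[CH:2](Cn2nnc(CN3C(=O)c4ccccc4C3=O)c2)=[CH2:5]1)(<-[C-]#[O+])(<-[C-]#[O+])<-[P:3](C)(C)C>>[Co:1](<-[C-]#[O+])([C@@H:2](Cn1nnc(c1)CN1C(=O)c2c(cccc2)C1=O)[CH3:5])(<-[P:3](C)(C)C)<-[C-]#[O+]`

C5-H1 forms while Co1-H1 and Co1-C5 turn into an agostic contact. What happens here is an insertion of an alkene into a cobalt-hydrogen bond that gives the branched alkyl. In the starting complex Co1 bears trimethylphosphine and two carbon monoxide ligands. We also see H1 on Co1 and the alkene C2-C5 held side-on, and C2 carries a side chain with a triazole ring and, at its end, a phthalimide group. The neural network potential OrbMol v2 provided both geometries and energies; OrbMol v2 aims to copy ωB97M-V/def2-TZVPD, and a small network taught at that level on like steps corrected energies and geometries alike. The complex was treated as a singlet at all three points.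

The forecaster had the drawing, the kind of step, the method and a note on the starting form, but no number. The forecaster judged the metal saturated and electron-rich, with the accepting carbonyls keeping the hydride only moderately hydridic and the phosphine strengthening the metal-hydrogen bond. It reasoned that the alkene first had to rotate into the plane of that bond and give up some back-donation, which added to the cost of the migration. It also expected the branched alkyl to press C2 against the phosphine and carbonyls, pushing the barrier up a little. It judged the exchange of bonds roughly balanced and expected a mildly downhill step, with the unsaturated alkyl recovering through a hydrogen of the new methyl group leaning toward cobalt, or through a triazole nitrogen or carbonyl oxygen of the side chain. From that near-balance and an easy hydrogen shift, it placed the saddle point somewhat early, with Co1-H1 only a little stretched and C5-H1 still long.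

Now we turn to the calculation, and we ask what the climb costs us. Values are gas-phase electronic energy, counted from the first minimum. We read off an activation barrier of 16.0 kcal/mol. The path was followed from one starting conformer. The forecast of 12.0 kcal/mol for the barrier was 4.0 kcal/mol too low. The second minimum sits 4.8 kcal/mol above the first, and we read an activation barrier of 11.2 kcal/mol for the way back. The forecast of -3.0 kcal/mol for the end minus the start lay 7.8 kcal/mol too low. Zero-point energy is not part of the electronic energies, and a hydrogen moves in this step.

Where does the moving hydrogen stand on our sketch? C5-H1 is 1.60 Å at the top and 1.15 Å at the finish. The forecast of 1.70 Å for C5-H1 at the transition state lay 0.10 Å too long. Co1-H1 is 1.49 Å at the top, against 1.47 Å at the outset and 1.78 Å at the finish. The guess of 1.53 Å for Co1-H1 in the transition structure ended up 0.04 Å too long. Next we write down the carbons. Co1-C5 is 2.02 Å at the outset, 2.04 Å at the top and 2.23 Å at the finish. C2-C5 reads 1.43 Å at the top, against 1.41 Å at the outset and 1.51 Å at the finish. At the top Co1-C2 is 2.00 Å, at the finish 1.96 Å. At the top the angle C2-Co1-H1 comes to 81°, and the angle Co1-H1-C5 measures 83° at the top. The alkene starts turned across the bond from Co1 to H1 and has not fully lined up at the saddle point. Though it is not drawn, at the end H1 and C5 are still held by Co1, an agostic contact. On Co1, P3 starts beside H1, and at the end it still stands beside H1. One arrangement of the ligands was computed. No other reactive group of the molecule was tested. The calculation did not choose which carbon ends on cobalt; the drawing set it.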